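Start with what sits on the reacting atoms. One partner is `C1CC1[N+:1](=[CH2:3])[O-:8]`. Its nitrogen N1 carries a formal positive charge and a cyclopropyl group, is drawn with a double bond to the methylene carbon C3, and holds the negatively charged oxygen O8. C3 has nothing on it but two hydrogens. The other partner is `NC(=O)[CH:2]=[CH2:7]`, an alkene in which C2 carries the primary amide group and C7 is a plain methylene end.

The product is `NC(=O)[C@H:2]1[O:8][N:1](C2CC2)[CH2:3][CH2:7]1`, a saturated five-membered ring made of O8, N1, C3, C7 and C2. The amide group stays on C2, which is now bonded to oxygen, and the cyclopropyl group stays on N1. Reading reactants against product, two bonds form. C3-C7 is a new bond between the two methylene carbons, and O8-C2 is a new bond between the oxygen and the amide-bearing carbon. C3-N1 drops to a single bond, and C7-C2 drops to a single bond as well. At the transition state the reacting atoms form a ring of five atoms, and the arrangement studied is the endo one with the amide partner s-cis.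

The drawings leave several things open. Does the ring close in a single pass or through an intermediate? Where on the path does the transition state lie? How far have the two new bonds come at that point, and how high is the climb?

Two conventions are needed to follow the path. On bonding, bond orders are Wiberg bond orders in the IAO basis and charges are IAO charges. On energies, the level is B3LYP-D3(BJ)/def2-SVP in the gas phase and the energies are given in electronic energy, unless something else is named; a barrier is counted from the complex of the two partners.

On the matter of an intermediate, the path runs in one stage.

Now walk along it from the reactant end, watching the two gaps that have to close, the carbon-carbon one and the oxygen-carbon one. With the partners facing each other, at 3% of the stretch of the path in which the bonds change the electronic energy at B3LYP-D3(BJ)/def2-SVP in the gas phase is 5.8 kcal/mol above the complex of the two partners, with C3-C7 at 2.78 Å (bond order 0.06), O8-C2 at 2.63 Å (0.05).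

The next thing to look at is the top of the hill, and again the same two distances with their bond orders. In the calculation the transition state lies at 48% of the stretch of the path in which the bonds change. At that place, at 48% of the stretch of the path in which the bonds change the electronic energy at B3LYP-D3(BJ)/def2-SVP in the gas phase is 14.2 kcal/mol above the complex of the two partners, with C3-C7 at 2.06 Å (bond order 0.47), O8-C2 at 2.24 Å (0.28).

Which of the two new bonds has come further there? According to the computed bond orders, C3-C7 is further along than O8-C2 at the transition state. Each bond also has its own mark on the path. For the carbon-carbon bond, C3-C7 reaches half of its change at 49% of the stretch of the path in which the bonds change. For the oxygen-carbon bond, O8-C2 reaches half of its change at 66% of that stretch.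

How does the saddle point rate as a whole? Here judged by how far the bond changes have come, the transition state is early.

That leaves the height of the climb, the number a synthetic chemist looks for. The path itself has a 14.2 kcal/mol barrier in electronic energy above the complex of the two partners at B3LYP-D3(BJ)/def2-SVP in the gas phase. Single-point energies on the same geometries give a 17.5 kcal/mol barrier in electronic energy above the complex of the two partners at ωB97M-V/def2-TZVP//B3LYP-D3(BJ)/def2-SVP in the gas phase.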